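`NC(N)[NH:5][C:2](=O)[CH3:1]`

The bonds to make and break run between C1, C2, N5 and H5 in this reaction: `NC(N)[NH:5][C:2](=O)[CH3:1]>>NC(N)[N:5]=[C:2]=O.[CH4:1]`. By its class are meant the steps of two public data sets, computed anew, that share its pattern of bonds formed, broken and changed in order between the same elements. Start with C1-H5, the one bond that forms: it joins the hydrogen H5 to the methyl carbon C1. Two bonds break: N5-H5, which ties the amide nitrogen to its hydrogen, and C1-C2, which ties the methyl carbon to the carbonyl carbon. N5-C2 rises to a double bond. The reactant `[CH3:1][C:2](=O)[NH:5]C(N)N` is a single molecule, an amide of acetic acid. C1 is the carbon of the methyl group, and it bears three hydrogens besides its bond to C2. C2 is the carbonyl carbon: it bears its oxygen by a double bond, and it is also bonded to C1 and N5. N5 is the amide nitrogen, and it bears H5, C2 and another carbon. That other carbon lies outside the reacting atoms; it bears one hydrogen and two amino groups, and it stays as drawn through the step. The reactant has no ring, and none of the drawn molecules has a formal charge. The reacting atoms are C1, C2, N5 and H5, and at the saddle point they form a ring of four atoms. One molecule gives two. The new molecule `NC(N)[N:5]=[C:2]=O` is an isocyanate, in which C2 bears two double bonds, one to N5 and one to its oxygen, and nothing else. The other product is methane, `[CH4:1]`, in which C1 bears the former H5 in the place of C2. Counted from the minimum at the reactant end of the path: electronic energies, gas phase, geometries from B3LYP-D3(BJ)/def2-SVP throughout. The barrier of this step: 83.9 kcal/mol at B3LYP/def2-SVP; 84.3 kcal/mol at B3LYP-D3(BJ)/def2-SVP; the move, +0.4 kcal/mol. That move has a median of 0.0 kcal/mol in its class (175 steps computed alike) and runs from -0.5 kcal/mol to +0.6 kcal/mol in eight of ten: this step lies inside that span. Between B3LYP/def2-SVP and B3LYP-D3(BJ)/def2-SVP the class's median move is small, 0.0 kcal/mol: on a next step of this class computed alike it is the allowance that counts: 0.6 kcal/mol around the barrier at B3LYP/def2-SVP with the median added, as in eight of ten or more of these steps. For this step the sum is 83.9 kcal/mol and the barrier at B3LYP-D3(BJ)/def2-SVP 84.3 kcal/mol: 0.4 kcal/mol apart, within the allowance; without the median added the miss is 0.4 kcal/mol; this step is one of the 175 steps counted.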